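In `C/[N:5]=[N+:1](\C)[N-:2]C1CCC1` a chain of three nitrogens carries a methyl group on N5, a methyl group on the central N1, which bears the formal positive charge, and a cyclobutyl group on N2, which bears the formal negative charge. In `C/[N:5]=[N+:1](\C)[N-:2]C(=O)C(F)(F)F` the two methyl groups stay where they were, and N2 carries a trifluoroacetyl group, bonded through its carbonyl carbon. The partner in both cases is acetylene, `[CH:4]#[CH:3]`, with C3 and C4 as its two carbons. The two reactions as drawn are `C/[N:5]=[N+:1](\C)[N-:2]C1CCC1.[CH:4]#[CH:3]>>C[N:5]1[N:1](C)[N:2](C2CCC2)[CH:3]=[CH:4]1` and `C/[N:5]=[N+:1](\C)[N-:2]C(=O)C(F)(F)F.[CH:4]#[CH:3]>>C[N:5]1[N:1](C)[N:2](C(=O)C(F)(F)F)[CH:3]=[CH:4]1`. In each, N5-C4 and N2-C3 form, N5-N1 drops to a single bond, C3-C4 drops from a triple to a double bond, and a ring closes through N5, N1, N2, C3 and C4. The one change in the pair sits directly on N2, an atom that gains a bond in the reaction.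

The forecaster expected the cyclobutyl group to push electron density mildly onto N2 and to leave the lone pair of N2 free. The forecaster assumed that acetylene would be an unbiased partner, and it reasoned that the filled orbital of the dipole meeting the empty orbital of the alkyne would be the main interaction. An electron-rich dipole should then react easily. The carbonyl next to N2 should pull that lone pair into conjugation, and the trifluoromethyl group should amplify the withdrawal. Such a dipole would be stabilized in its ground state and would be less nucleophilic at N2. Forming N2-C3 would also mean partly giving up the conjugation. The forecaster concluded that the cyclobutyl member would have the lower barrier, and it guessed a definite size for the gap between the two members.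

Barriers are counted from the separated molecules; unless something else is named they are given in electronic energy, in the gas phase, at ωB97M-V/def2-TZVP//B3LYP-D3(BJ)/def2-SVP. On the direction of the effect, the blind forecast that the cyclobutyl member would have the lower barrier does not hold: the barrier in electronic energy above the separated molecules at ωB97M-V/def2-TZVP//B3LYP-D3(BJ)/def2-SVP in the gas phase for the cyclobutyl member, 17.4 kcal/mol, is higher than that for the trifluoroacetyl member, 12.3 kcal/mol. In the calculation, the barrier in electronic energy above the separated molecules at ωB97M-V/def2-TZVP//B3LYP-D3(BJ)/def2-SVP in the gas phase of the cyclobutyl member lies 5.1 kcal/mol above that of the trifluoroacetyl member. For the size of the gap, the blind forecast of 4.0 kcal/mol for the gap by which the cyclobutyl member would lie below the other, both barriers taken in electronic energy above the separated molecules at ωB97M-V/def2-TZVP//B3LYP-D3(BJ)/def2-SVP in the gas phase, came out 9.1 kcal/mol too large.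

Bond orders are Wiberg bond orders in the IAO basis, at B3LYP-D3(BJ)/def2-SVP. The varied group stands on N2. The next bond to ask about is N2-C3, then its partner N5-C4. In the optimised structures, N5-C4 at the transition state of the cyclobutyl member, 2.09 Å, is shorter than N2-C3, 2.21 Å. For the trifluoroacetyl group, N5-C4 at the transition state of the trifluoroacetyl member, 2.09 Å, is shorter than N2-C3, 2.19 Å. Distance is one measure of these forming bonds, and progress in bond order is another. At the transition state of the cyclobutyl member, N5-C4 and N2-C3 are about equally far along. N5-C4 and N2-C3 are about equally far along at the transition state of the trifluoroacetyl member. Set side by side, the two members are about the same in the N5-C4 distance, the N2-C3 distance, the share of its change in bond order that N5-C4 has made and the share of its change in bond order that N2-C3 has made, all at the transition state. Along the path, the transition state is early in both members.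

The step ends in the two products, `CN1C=CN(C2CCC2)N1C` and `CN1C=CN(C(=O)C(F)(F)F)N1C`, where the reaction energy in electronic energy between the separate, relaxed molecules of the two sides at ωB97M-V/def2-TZVP//B3LYP-D3(BJ)/def2-SVP in the gas phase for the cyclobutyl member, -55.0 kcal/mol, is higher than that for the trifluoroacetyl member, -61.0 kcal/mol. A further comparison uses the energies of the geometry optimisation itself, and there the barrier in electronic energy above the separated molecules at B3LYP-D3(BJ)/def2-SVP in the gas phase for the trifluoroacetyl member, 6.5 kcal/mol, is lower than that for the cyclobutyl member, 13.1 kcal/mol.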